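Start from the drawing: `C=C[N:6]=[N+:3]=[N-:7].CCOC[C:5]#[CH:9]>>C=C[n:6]1[n:3][n:7][c:5](COCC)[cH:9]1`. As drawn, from left to right, this step is a 1,3-dipolar cycloaddition of an azide to an alkyne.

On the azide, `C=C[N:6]=[N+:3]=[N-:7]`, a vinyl group sits on N6, and that nitrogen is joined to the middle nitrogen N3, which carries the formal plus charge. N7, the end atom of the chain, carries the formal minus charge and has N3 as its one neighbour. On the alkyne, `[CH:9]#[C:5]COCC`, the triple bond joins C9 and C5: C9 bears one hydrogen, and C5 bears a methylene that leads through an ether oxygen to an ethyl group. Two new bonds are needed. N6-C9 forms between the vinyl-bearing nitrogen and the hydrogen-bearing carbon, and N7-C5 forms between the end nitrogen and the carbon with the ether side chain. In the product, `C=C[n:6]1[cH:9][c:5](COCC)[n:7][n:3]1`, the atoms N6, N3, N7, C5 and C9 make up a five-membered ring, and N6 has three neighbours: the vinyl carbon, N3 and C9. The product as drawn has no formal charges.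

Every structure stays as optimised in the gas phase; a solvent model changes the energy alone; the zero of every barrier is the separated molecules; one level serves throughout, B3LYP-D3(BJ)/def2-SVP, and the energies are electronic. The barrier of this step is 15.4 kcal/mol in a conductor-like polarizable continuum model of acetonitrile, 14.1 kcal/mol in the SMD (solvation model based on density) continuum model of acetonitrile; that makes a shift of -1.3 kcal/mol. Among the steps counted for the class, 465 in all, the median shift of the barrier is -1.1 kcal/mol; eight of ten lie between -1.3 kcal/mol and -0.8 kcal/mol; this step, itself counted, lies at the lower edge of that span. If a further step of this class is in question, the barrier in the SMD model of acetonitrile is estimated as the one in the conductor-like model of acetonitrile less 1.1 kcal/mol; the margin that goes with the estimate is 0.3 kcal/mol, the farthest that the span runs from its median; what the margin covers is the shift's spread among the counted steps, not a model's error. With this step's own numbers the rule reads 15.4 kcal/mol less 1.1 kcal/mol, or 14.3 kcal/mol; the barrier computed in the SMD model of acetonitrile is 14.1 kcal/mol; the two lie 0.2 kcal/mol apart, inside the margin; without the 1.1 kcal/mol of the rule the gap is 1.3 kcal/mol.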